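I start with the drawing: `COC(=O)[C:9]#[N+:2][S-:6].CCN(C)[C:3]#[N:5]>>CCN(C)[c:3]1[s:6][n:2][c:9](C(=O)OC)[n:5]1`. C9 carries the methyl ester group and is triple-bonded to N2. N2 carries the formal positive charge and holds S6, which carries the formal negative charge. In the other molecule, C3 is triple-bonded to N5, and its other neighbour is a nitrogen with one ethyl and one methyl group. That gives me the reacting ends: C9 and S6 on one molecule, N5 and C3 on the other.

Now the connections. C9-N5 forms. S6-C3 forms. So two bonds form, and a ring closes through C3, S6, N2, C9 and N5. I count five ring atoms in the product. The ester group stays on C9, and the ethyl-methyl nitrogen stays on C3. As drawn, from left to right, this step is a 1,3-dipolar cycloaddition of a nitrile sulfide to a cyano group.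

The saddle point and the minima on both sides were optimised at B3LYP-D3(BJ)/def2-SVP. Every other level here is a single point on those geometries. I have three questions. How high is the barrier at the geometry's own level? What does each other level give for this same saddle point? What reaction energy goes with each level?

I need a convention before any energy: unless the sentence names something else, read every energy as electronic energy at B3LYP-D3(BJ)/def2-SVP in the gas phase and every barrier as measured from the separated molecules. I begin with the two molecules apart. The calculation finds a barrier of 1.5 kcal/mol in electronic energy above the separated molecules at B3LYP-D3(BJ)/def2-SVP in the gas phase.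

Next I change the starting point to the complex of the two partners. From there the step has a barrier of 13.7 kcal/mol in electronic energy above the complex of the two partners at B3LYP-D3(BJ)/def2-SVP in the gas phase. Counted from the complex of the two partners the barrier in electronic energy at B3LYP-D3(BJ)/def2-SVP in the gas phase is 12.2 kcal/mol higher than counted from the separated molecules. The depth of the complex is no sharp number here: in a double-zeta basis close partners borrow each other's basis functions, and that lowers both the complex and the transition state by a few kcal/mol against the separated molecules.

Now the product side. The step as a whole comes with a reaction energy that comes to -63.0 kcal/mol in electronic energy between the separate, relaxed molecules of the two sides at B3LYP-D3(BJ)/def2-SVP in the gas phase.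

I turn to the next level on the same geometries, M06-2X/6-31G(d). The saddle point now stands at a barrier of 3.9 kcal/mol in electronic energy above the separated molecules at M06-2X/6-31G(d)//B3LYP-D3(BJ)/def2-SVP in the gas phase. The two ends of the step are separated by a reaction energy that comes to -67.1 kcal/mol in electronic energy between the separate, relaxed molecules of the two sides at M06-2X/6-31G(d)//B3LYP-D3(BJ)/def2-SVP in the gas phase. How large is the shift in the barrier? Set against B3LYP-D3(BJ)/def2-SVP, M06-2X/6-31G(d)//B3LYP-D3(BJ)/def2-SVP raises the barrier, counted from the separated molecules, by 2.4 kcal/mol; both barriers are in electronic energy in the gas phase.

One level remains: ωB97X-D/6-311+G(d,p). Here the saddle point stands at a barrier of 7.0 kcal/mol in electronic energy above the separated molecules at ωB97X-D/6-311+G(d,p)//B3LYP-D3(BJ)/def2-SVP in the gas phase. The two ends of the step are separated by a reaction energy that comes to -64.8 kcal/mol in electronic energy between the separate, relaxed molecules of the two sides at ωB97X-D/6-311+G(d,p)//B3LYP-D3(BJ)/def2-SVP in the gas phase. I ask for the shift once again. Set against B3LYP-D3(BJ)/def2-SVP, ωB97X-D/6-311+G(d,p)//B3LYP-D3(BJ)/def2-SVP raises the barrier, counted from the separated molecules, by 5.5 kcal/mol; both barriers are in electronic energy in the gas phase.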